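`C=C[N:5]=[N+:3]=[N-:2].C[C:6]#[C:7]c1cccnc1`

All five reactions pair the same azide, `C=C[N:5]=[N+:3]=[N-:2]`, with an alkyne that has a methyl group on C6 and a varied group on C7. In the azide, N5 carries the alkene carbon, N3 is the central nitrogen with a formal positive charge, and N2 is the terminal nitrogen with a formal negative charge. The reaction drawn for the 3-pyridyl member gives the atom pairing that all five members share: `C=C[N:5]=[N+:3]=[N-:2].C[C:6]#[C:7]c1cccnc1>>C=C[n:5]1[n:3][n:2][c:6](C)[c:7]1-c1cccnc1`. Two bonds form in the same step, N5-C7 and N2-C6. As drawn, the group on C7 ends up beside N5, and the methyl group on C6 ends up beside N2. The alkene stays on N5, next to the ring carbon that bears the varied group. The product `C=Cn1nnc(C)c1-c1cccnc1` is a triazole, a five-membered ring with three nitrogen atoms.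

What changes from member to member sits directly on C7, one of the two alkyne carbons that take up a new bond. Two members attach a pyridine ring through a ring carbon: the 3-pyridyl member `C[C:6]#[C:7]c1cccnc1` and the 2-pyridyl member `C[C:6]#[C:7]c1ccccn1`. In the 2-pyridyl ring the nitrogen is bonded to the carbon that holds C7; in the 3-pyridyl ring one carbon stands between them. The other three members attach a saturated carbon to C7. The difluoromethyl member `CC#CC(F)F` has both fluorines on that carbon. The acetoxymethyl member `CC#CCOC(C)=O` has there a methylene carbon that bears the oxygen of an ester group. The (methoxycarbonyl)methyl member `CC#CCC(=O)OC` has a methylene carbon bonded directly to the carbonyl carbon of an ester group.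

The forecaster reasoned that the barrier should depend on how the group on C7 changes the alkyne. It reasoned that the azide would act as the electron-rich partner toward the triple bond. The forecaster argued that anything pulling density from the triple bond or extending conjugation through C7 should lower the barrier. The forecaster thought that both pyridyl groups would do both of these things. The forecaster expected that the 2-pyridyl member would have the lowest barrier, and it reasoned that the adjacent ring nitrogen would reach C7 most directly. The forecaster argued that the difluoromethyl member would come second, and it reasoned that the fluorines would pull strongly by induction. The 3-pyridyl member was expected third, with conjugation kept and the ring nitrogen placed away from the attachment point. The acetoxymethyl member was expected fourth, on the inductive pull of its oxygen. The forecaster judged that the (methoxycarbonyl)methyl member would have the highest barrier, and it thought that this group would behave almost like a plain alkyl chain.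

Energies enter at this point. What follows is electronic energy at ωB97M-V/def2-TZVP on geometries from B3LYP-D3(BJ)/def2-SVP in the gas phase, with each barrier counted from the complex of the two partners, wherever nothing else is named. The sequence of barriers comes next. The blind forecast that the barriers would rise in the order the 2-pyridyl member, the difluoromethyl member, the 3-pyridyl member, the acetoxymethyl member and the (methoxycarbonyl)methyl member does not hold: in rising order of the barrier in electronic energy above the complex of the two partners at ωB97M-V/def2-TZVP//B3LYP-D3(BJ)/def2-SVP in the gas phase: the difluoromethyl member, 23.6 kcal/mol; the acetoxymethyl member, 24.7 kcal/mol, and the 2-pyridyl member, 24.8 kcal/mol, about the same; the (methoxycarbonyl)methyl member, 25.9 kcal/mol, and the 3-pyridyl member, 26.3 kcal/mol, about the same. Between them the five members cover a range of 2.7 kcal/mol between the lowest and the highest value of the barrier in electronic energy above the complex of the two partners at ωB97M-V/def2-TZVP//B3LYP-D3(BJ)/def2-SVP in the gas phase in the series.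

What does the saddle point look like in each member? Charges are IAO charges and bond orders are Wiberg bond orders in the IAO basis, at B3LYP-D3(BJ)/def2-SVP. The transition state is early in all five members. Each member has its own pair of distances for the two forming bonds. N5-C7 at the transition state of the 3-pyridyl member, 2.27 Å, is longer than N2-C6, 2.11 Å, and N2-C6 at the transition state of the difluoromethyl member, 2.15 Å, is shorter than N5-C7, 2.20 Å. For the two groups that reach C7 through a methylene carbon, N5-C7 at the transition state of the acetoxymethyl member, 2.23 Å, is longer than N2-C6, 2.12 Å, and N5-C7 at the transition state of the (methoxycarbonyl)methyl member, 2.26 Å, is longer than N2-C6, 2.10 Å. The remaining member carries its ring nitrogen beside the attachment carbon: N2-C6 at the transition state of the 2-pyridyl member, 2.16 Å, is shorter than N5-C7, 2.23 Å. In terms of progress, at the transition state of the 3-pyridyl member, N2-C6 and N5-C7 are about equally far along, and at the transition state of the difluoromethyl member, N2-C6 and N5-C7 are about equally far along.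

Does the N5-C7 distance at the transition state go along with the barrier?
Among the five members, in every pair that differs in both, the lower barrier in electronic energy above the complex of the two partners at ωB97M-V/def2-TZVP//B3LYP-D3(BJ)/def2-SVP in the gas phase goes with the shorter N5-C7 distance at the transition state; in four further pairs the barrier differs though that distance does not.
And the N2-C6 distance at the transition state?
Among the five members, in every pair that differs in both, the lower barrier in electronic energy above the complex of the two partners at ωB97M-V/def2-TZVP//B3LYP-D3(BJ)/def2-SVP in the gas phase goes with the longer N2-C6 distance at the transition state; in four further pairs the barrier differs though that distance does not.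

Now the reaction energies. Closing the ring of `C=C[n:5]1[n:3][n:2][c:6](C)[c:7]1-c1cccnc1` comes with a reaction energy of -64.1 kcal/mol in electronic energy between the minima at the two ends of the path at ωB97M-V/def2-TZVP//B3LYP-D3(BJ)/def2-SVP in the gas phase for the 3-pyridyl member. For `C=C[n:5]1[n:3][n:2][c:6](C)[c:7]1C(F)F` the calculation has a reaction energy of -66.3 kcal/mol in electronic energy between the minima at the two ends of the path at ωB97M-V/def2-TZVP//B3LYP-D3(BJ)/def2-SVP in the gas phase for the difluoromethyl member. The ester-bearing triazole `C=C[n:5]1[n:3][n:2][c:6](C)[c:7]1COC(C)=O` stands at a reaction energy of -68.2 kcal/mol in electronic energy between the minima at the two ends of the path at ωB97M-V/def2-TZVP//B3LYP-D3(BJ)/def2-SVP in the gas phase for the acetoxymethyl member. Its relative `C=C[n:5]1[n:3][n:2][c:6](C)[c:7]1CC(=O)OC` has a reaction energy of -65.8 kcal/mol in electronic energy between the minima at the two ends of the path at ωB97M-V/def2-TZVP//B3LYP-D3(BJ)/def2-SVP in the gas phase for the (methoxycarbonyl)methyl member. The ring `C=C[n:5]1[n:3][n:2][c:6](C)[c:7]1-c1ccccn1` forms with a reaction energy of -67.1 kcal/mol in electronic energy between the minima at the two ends of the path at ωB97M-V/def2-TZVP//B3LYP-D3(BJ)/def2-SVP in the gas phase for the 2-pyridyl member. Does the reaction energy go along with the barrier here?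
Among the five members, in five of the six pairs that differ in both, the lower barrier in electronic energy above the complex of the two partners at ωB97M-V/def2-TZVP//B3LYP-D3(BJ)/def2-SVP in the gas phase goes with the lower reaction energy between the minima at the two ends of the path, in the other one with the higher; in two further pairs the barrier differs though the reaction energy does not.
The charge on C7, the atom that carries the varied group, comes next. In rising order of the charge on C7 at the transition state: the difluoromethyl member, -0.08 e; the 2-pyridyl member, -0.04 e, and the 3-pyridyl member, -0.03 e, and the acetoxymethyl member, -0.03 e, and the (methoxycarbonyl)methyl member, -0.02 e, about the same.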